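In the drawn reaction `Clc1ccc(C[C:9]#[CH:8])cc1.C[S:2][OH:1]>>C[S@:2](/[CH:8]=[CH:9]/Cc1ccc(Cl)cc1)=[O:1]`, the alkyne `[CH:8]#[C:9]Cc1ccc(Cl)cc1` ends in C8, which carries one hydrogen, and its inner carbon C9 carries a methylene group bound to a para-chlorophenyl ring. The sulfenic acid `C[S:2][OH:1]` has a methyl group on S2 and the hydrogen H1 on O1, and S2 is joined to O1. The product on the right is `C[S@@:2](=[O:1])/[CH:8]=[CH:9]/Cc1ccc(Cl)cc1`. As drawn, from left to right, this step is a syn addition of a sulfenic acid to an alkyne over five centres, giving the vinyl sulfoxide. The two reactants combine into one product with no atom lost, and neither side carries a formal charge. On the product side C8-S2 and C9-H1 are new bonds, and O1-H1 is gone: H1 passes from O1 to C9. C8 and C9, joined by a triple bond in the alkyne, are joined by a double bond in the product. C8 there bears S2 and its own hydrogen, and C9 bears the former H1 and the methylene group. S2 and the methylene group are drawn on opposite sides of that double bond. In the product S2 is bound to the methyl group, to C8 and to O1, and it is drawn with a defined configuration. The sulfur-oxygen bond, drawn single in the acid, is drawn double in the product, and O1 has no other partner. Reaction energies are differences between the separate, relaxed molecules of the two sides; both levels are run on one set of geometries, from B3LYP-D3(BJ)/def2-SVP; the comparison is of electronic energies in the gas phase. From B3LYP-D3(BJ)/def2-SVP to B3LYP-D3(BJ)/def2-TZVP this step's reaction energy goes from -26.8 kcal/mol to -33.6 kcal/mol: a shift of -6.8 kcal/mol. In this class, with 289 steps counted, the median shift is -5.9 kcal/mol, with eight of ten between -6.6 kcal/mol and -4.5 kcal/mol; among those counted, this step lies under that span. Given a further step of the class, its reaction energy at B3LYP-D3(BJ)/def2-SVP less 5.9 kcal/mol stands for the one at B3LYP-D3(BJ)/def2-TZVP, usually to within 1.4 kcal/mol (how far the span above reaches from its median); what the margin covers is the shift's spread among the counted steps, not the error of either level. Worked on this step, -26.8 kcal/mol less 5.9 kcal/mol makes -32.7 kcal/mol; at B3LYP-D3(BJ)/def2-TZVP the calculation gives -33.6 kcal/mol, a gap of 0.9 kcal/mol, inside the margin; since the margin is the span's longer side, a step beyond the end nearer the median can still lie inside it.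

How often such an estimate holds was counted on some computed cases of the class; for further cases it may hold less often.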